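How close can someone get to the barrier and the transition state of this step by looking at the structures alone?

The forecaster could see the structures, the bonds that change, the level, the medium and what was asked; it could see no number of the calculation. So let us begin where it began, with the reaction as drawn: `CC(C)/[CH:7]=[CH:2]/[O:8][CH2:9][C:1]#[CH:6]>>CC(C)[C@@H:7]([CH:6]=[C:1]=[CH2:9])[CH:2]=[O:8]`.

As drawn, from left to right, this step is a propargyl Claisen-type [3,3]-sigmatropic rearrangement to an allene.

Walk along the labels with me. C7 carries the isopropyl group and is double-bonded to C2. C2 is joined to O8, O8 to C9, and C9 to C1, which is triple-bonded to C6. In the product, C7 is bound to C6, and C2 with O8 has become an aldehyde group. C6, C1 and C9 now make up the allene, with C9 as its methylene end. So C7-C6 forms and O8-C9 breaks. C2-O8 rises to a double bond, and C7-C2 drops to a single bond. C9-C1 rises to a double bond, and C1-C6 goes from triple to double.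

Now to the reasoning from those drawings. The forecaster pictured one concerted shift of six atoms. It reasoned that the ether bond should be relatively weak. It also reasoned that turning an enol ether into a carbonyl should add to a strong driving force. The forecaster concluded that the transition state should be central. It reasoned that the barrier should be somewhat raised, since the linear alkyne would have to bend toward allene geometry. From this the forecaster judged what figure the barrier should reach. It expected the forming C7-C6 contact to remain long at the transition state. It expected O8-C9 to be clearly stretched there as well.

Let us take the energy next. What follows is free energy (harmonic, 1 M) at ωB97M-V/def2-TZVP on geometries from B3LYP-D3(BJ)/def2-SVP in the gas phase wherever nothing else is named, with each barrier counted from the minimum at the reactant end of the path.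

For this step the calculation gives a barrier in free energy (harmonic, 1 M) above the minimum at the reactant end of the path at ωB97M-V/def2-TZVP//B3LYP-D3(BJ)/def2-SVP in the gas phase that comes to 30.5 kcal/mol. The blind forecast of 31.0 kcal/mol for the barrier in free energy (harmonic, 1 M) above the minimum at the reactant end of the path at ωB97M-V/def2-TZVP//B3LYP-D3(BJ)/def2-SVP in the gas phase came out 0.5 kcal/mol too high, which counts as a hit.

The other end of the path comes with a reaction energy of -24.1 kcal/mol in free energy (harmonic, 1 M) between the minima at the two ends of the path at ωB97M-V/def2-TZVP//B3LYP-D3(BJ)/def2-SVP in the gas phase. The saddle point carries a single imaginary frequency of 513i cm-1, and the path has a single stage. At the transition state the reacting atoms form a ring of six atoms.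

Turn now to the geometry of that ring. For the forming bond, the optimised structures have C7-C6 measuring 2.16 Å at the transition state, set beside C7-C6 measuring 1.51 Å at the product end of the path. The blind forecast of 2.25 Å for C7-C6 at the transition state came out 0.09 Å too long, which counts as a hit.

The breaking bond begins as O8-C9 measuring 1.41 Å at the reactant end of the path, and the saddle point has O8-C9 measuring 1.76 Å at the transition state. The forecast of 1.95 Å for O8-C9 came out 0.19 Å too long.

What remains is the look of the transition state. The charges are IAO charges and the bond orders are of Wiberg's kind, in the IAO basis, at B3LYP-D3(BJ)/def2-SVP.

Take the two atoms of the breaking bond. The oxygen pairs -0.33 e on O8 at the reactant end of the path with -0.39 e on O8 at the transition state. Its carbon partner pairs -0.05 e on C9 at the reactant end of the path with -0.11 e on C9 at the transition state.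

Then the bonds themselves. The saddle point has a bond order of 0.35 for C7-C6 and a bond order of 0.55 for O8-C9. Around the oxygen end of the ring stand a bond order of 1.34 for C2-O8 and a bond order of 1.47 for C7-C2. Around the allene end stand a bond order of 1.34 for C9-C1 and a bond order of 2.43 for C1-C6.

The motion through the saddle point can be divided as well. C7-C6 makes up 36% of the stretching of the two forming and breaking bonds in the imaginary mode, and O8-C9 makes up 64% of the stretching of the two forming and breaking bonds in the imaginary mode.

Finally, we can place each bond on its own scale. C7-C6 stands at 35% of its change in bond order at the transition state, and O8-C9 stands at 42% of its change in bond order. The two forming and breaking bonds have made 39% of their change in bond order on average, with a synchronicity of 0.91 at the transition state. The blind forecast that the transition state would be central does not hold: the saddle point is early.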